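Let us put the step on the board: `[N-:6]=[N+:5]=[O:4].C[C:3](Oc1ccccc1)=[CH2:7]>>C[C@:3]1(Oc2ccccc2)[O:4][N:5]=[N:6][CH2:7]1`. The forecaster thought these two molecules strongly complementary in their electronics. As drawn, from left to right, this step is a 1,3-dipolar cycloaddition of nitrous oxide to an alkene. Partner A is `[N-:6]=[N+:5]=[O:4]`, which bears O4, N5 and N6, and partner B is `[CH2:7]=[C:3](C)Oc1ccccc1`, which bears C3 and C7.

We read the drawing together before anything else. Partner B has a methyl group and a phenoxy group on C3, and a methylene end at C7, with a double bond between those two carbons. Partner A is a chain of O4, N5 and N6. Two bonds form, O4-C3 and N6-C7, and the product ring holds five atoms: C3, O4, N5, N6 and C7. C3-C7 drops to a single bond, and O4-N5 drops to a single bond.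

The forecaster reasoned that the phenoxy oxygen on C3 would push electron density to the far end of the double bond and make C7 the nucleophilic site. The forecaster judged that N6 would be the most electrophilic site of partner A and O4 a reluctant partner. The forecaster expected N6-C7 to be the shorter of the two new bonds at the transition state and O4-C3 to remain the longer one.

Then the height of the hill. The forecaster reasoned that partner A was a very poor cycloaddition partner because it was content as a linear molecule with a large frontier orbital gap. The forecaster reasoned that partner B would narrow that gap and bring the barrier down, but that the start from a weakly bound complex would add to it. The forecaster expected a product ring only moderately stabilised, so the transition state should be central.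

Now we open the calculation, and we begin with geometry at the nitrogen end. The optimised saddle point has N6-C7 measuring 1.97 Å at the transition state. The forecast of 2.02 Å for N6-C7 turned out 0.05 Å too long, which counts as a hit. We cross to the oxygen end, where the same structure has O4-C3 measuring 2.25 Å. The forecast of 2.45 Å for O4-C3 turned out 0.20 Å too long. For comparison, the closed ring has N6-C7 measuring 1.46 Å at the product end of the path, along with O4-C3 measuring 1.44 Å.

How far have the bonds come? By bond order is meant the Wiberg bond order in the IAO basis, by charge the IAO charge, at B3LYP-D3(BJ)/def2-SVP. At the saddle point we find N6-C7 with a bond order of 0.48 at the transition state, beside O4-C3 with a bond order of 0.23. N6-C7 stands at 48% of its change in bond order, and O4-C3 stands at 25% of its change in bond order. On average the two forming bonds stand at 36% of their change in bond order. The blind forecast that the transition state would be central does not hold: this is an early transition state.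

Let us stay at this point on the path a moment. The two new bonds have a synchronicity of 0.68 at the transition state. The path runs in one stage, and along the path N6-C7 changes before O4-C3. Among the bonds already present, the saddle point has O4-N5 with a bond order of 1.38 at the transition state, C3-C7 with a bond order of 1.41 and N6-N5 with a bond order of 2.06. On the flow of charge, partner B has given up 0.25 e of charge at the transition state, and partner A has taken up 0.25 e of charge at the transition state.

Now we come to the energies. What follows is electronic energy at ωB97M-V/def2-TZVP on geometries from B3LYP-D3(BJ)/def2-SVP in the gas phase, with each barrier counted from the complex of the two partners, wherever nothing else is named. Reshaping the partners is where we start, with 35.9 kcal/mol of electronic energy to distort partner A into its transition-state shape at B3LYP-D3(BJ)/def2-SVP in the gas phase. Partner B asks for 9.2 kcal/mol of electronic energy to distort partner B into its transition-state shape at B3LYP-D3(BJ)/def2-SVP in the gas phase. Against these stands an electronic interaction energy of -24.0 kcal/mol between the two distorted partners at the transition state at B3LYP-D3(BJ)/def2-SVP in the gas phase. Across the whole path comes a -11.6 kcal/mol reaction energy at ωB97M-V/def2-TZVP//B3LYP-D3(BJ)/def2-SVP in the gas phase, in electronic energy, between the minima at the two ends of the path. Counted from the separated molecules, the calculation has a 21.2 kcal/mol barrier at B3LYP-D3(BJ)/def2-SVP in the gas phase, in electronic energy, above the separated molecules. The climb from the complex comes out as a 31.1 kcal/mol barrier at ωB97M-V/def2-TZVP//B3LYP-D3(BJ)/def2-SVP in the gas phase, in electronic energy, above the complex of the two partners. The blind forecast of 23.0 kcal/mol for the barrier in electronic energy above the complex of the two partners at ωB97M-V/def2-TZVP//B3LYP-D3(BJ)/def2-SVP in the gas phase turned out 8.1 kcal/mol too low.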